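A: Start with `CC(=O)c1ccc([C:6]([S:2][CH2:9][CH:7]=[CH2:8])=[CH2:4])cc1`. C6 bears three things: the benzene ring with the acetyl group across from it, S2, and the methylene end C4, joined to C6 by a double bond. On its other side S2 carries the allyl chain, with C9 bonded to sulfur, then C7, then the terminal C8.

B: And what sits on the other atoms of that chain?

A: Hydrogens alone. C4 and C8 are both methylene ends, C9 has two hydrogens and C7 has one. The aryl ring on C6 is the one substituent on these atoms, and the acetyl group stands at the far side of that ring.

B: What has to change?

A: The product as drawn is `C=CCCC(=S)c1ccc(C(C)=O)cc1`, and the whole step reads `CC(=O)c1ccc([C:6]([S:2][CH2:9][CH:7]=[CH2:8])=[CH2:4])cc1>>CC(=O)c1ccc([C:6](=[S:2])[CH2:4][CH2:8][CH:7]=[CH2:9])cc1`. C4-C8 forms and S2-C9 breaks. C6-S2 rises to a double bond and C4-C6 drops to a single bond. C9-C7 rises to a double bond and C7-C8 drops to a single bond. The sulfur ends up as a thioketone sulfur, and the allyl chain ends up on carbon.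

B: Then where is the fork?

A: The bonds are the same on both paths, and the paths go by the names chair and boat. At the transition state C4, C6, S2, C9, C7 and C8 form a ring of six atoms. On one path they lie roughly as in the chair form of cyclohexane, on the other roughly as in its boat form.

B: What would one expect from the structures alone?

A: The forecaster reasoned that a chair would keep the two partial pi systems staggered. It expected that a boat would eclipse the forming and breaking bonds. A boat should also bring the aryl ring on C6 near the allyl terminus. The forecaster argued that the acetyl group would act equally on both geometries. The forecaster thought that the long carbon-sulfur bonds would narrow the gap between chair and boat compared with an all-carbon system. That gap should still keep its sign. The forecaster expected that the chair path would have the lower barrier, by a moderate gap.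

B: Now the energies.

A: Energies are given in electronic energy at ωB97M-V/def2-TZVP//B3LYP-D3(BJ)/def2-SVP in the gas phase, unless something else is named, and a barrier is counted from the reactant at its lowest located minimum. The blind forecast that the chair path would have the lower barrier holds: the barrier in electronic energy above the reactant at its lowest located minimum at ωB97M-V/def2-TZVP//B3LYP-D3(BJ)/def2-SVP in the gas phase on the chair path, 25.6 kcal/mol, is lower than that on the boat path, 31.9 kcal/mol.

B: And the size of the gap?

A: The blind forecast of 4.0 kcal/mol for the gap by which the chair path would lie below the other, both barriers taken in electronic energy above the reactant at its lowest located minimum at ωB97M-V/def2-TZVP//B3LYP-D3(BJ)/def2-SVP in the gas phase, came out 2.3 kcal/mol too small.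

B: How do the two paths stand side by side, then?

A: The chair path is favoured over the boat path, of the paths computed, and the barrier in electronic energy above the reactant at its lowest located minimum at ωB97M-V/def2-TZVP//B3LYP-D3(BJ)/def2-SVP in the gas phase of the chair path lies 6.3 kcal/mol below that of the boat path.

B: What do the paths have in common, beginning with the overall step?

A: The calculation has it that the reaction energy in electronic energy between the separate, relaxed molecules of the two sides at ωB97M-V/def2-TZVP//B3LYP-D3(BJ)/def2-SVP in the gas phase on the boat path, -2.0 kcal/mol, and that on the chair path, -2.2 kcal/mol, are about the same.

B: And the saddle points themselves?

A: The bond orders are of Wiberg's kind, in the IAO basis, at B3LYP-D3(BJ)/def2-SVP. The transition state is central in both paths, and the mean share of their change in bond order that the two forming and breaking bonds have made at the boat transition state, 49%, and that at the chair transition state, 47%, are about the same.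

B: Where do they differ, bond by bond?

A: For the forming bond, the share of its change in bond order that C4-C8 has made at the chair transition state, 47%, is larger than that at the boat transition state, 41%. For the breaking bond, the share of its change in bond order that S2-C9 has made at the chair transition state, 47%, is smaller than that at the boat transition state, 57%.

B: How evenly do the two bonds move on each path?

A: On that measure, the synchronicity at the chair transition state, 1.00, is larger than that at the boat transition state, 0.83.

B: Is there a second pair of barriers to set beside these?

A: Yes: the barrier in electronic energy above the reactant at its lowest located minimum at B3LYP-D3(BJ)/def2-SVP in the gas phase on the chair path, 18.8 kcal/mol, is lower than that on the boat path, 23.9 kcal/mol.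

B: Does the share of its change in bond order that S2-C9 has made go along with the barrier here?

A: In this pair the lower barrier in electronic energy above the reactant at its lowest located minimum at ωB97M-V/def2-TZVP//B3LYP-D3(BJ)/def2-SVP in the gas phase goes with the smaller share of its change in bond order that S2-C9 has made at the transition state.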